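A: On seeing `N/[CH:2]=[C:3](\N)[CH2:5][CH:1]=O` beside `N[CH:2]1[C:3](N)([CH:1]=O)[CH2:5]1`, the forecaster thought of a formyl shift joined to a ring closure. The formyl carbon C1 leaves the methylene carbon C5 and ends on C3, and C5 is bonded to C2 in the product. A three-membered ring of C2, C3 and C5 results.

B: Which bonds does that involve?

A: C3-C1 forms, C5-C2 forms, C5-C1 breaks. The forecaster pictured C1 bridging C5 and C3 while the triangle would already be closing.

B: And how did it get from there to a barrier?

A: The forecaster reasoned that the two amino groups would push electron density toward the formyl carbon as it migrates. It thought that the carbonyl would stabilise negative character on the migrating group, and that the nitrogens would take up the positive charge left on the alkene carbons. That push and pull was expected to ease the climb. The forecaster argued that a carbon-carbon single bond would still have to be given up and a small ring built, so it expected a demanding step all the same.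

B: Geometry?

A: The forecaster assumed that cleavage would trail formation in a bridged shift. It expected both bonds to C1 to be stretched, with the breaking one the tighter of the two. The forecaster judged that making and breaking would each stand about midway, so the saddle point should lie in the middle of the path.

B: Then the calculated structure. What ring do the reacting atoms make?

A: A ring of four atoms. For the new bond to the formyl carbon, the optimised saddle point has a C3-C1 distance of 1.57 Å at the transition state. The forecast of 2.15 Å for C3-C1 is 0.58 Å longer than the calculated value.

B: And the bond that has to go?

A: It starts from a C5-C1 distance of 1.51 Å at the reactant end of the path and reaches a C5-C1 distance of 1.57 Å at the transition state. On that distance, the forecast of 1.95 Å for C5-C1 is 0.38 Å longer than the calculated value.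

B: Where is the ring-closing contact?

A: The saddle point shows a C5-C2 distance of 2.05 Å. The vibration there has a single imaginary frequency of 375i cm-1, and of the stretching of the three forming and breaking bonds in the imaginary mode, C5-C2 makes up 76%.

B: How far have the bonds come in bond order?

A: A word on definitions: the bond orders are of Wiberg's kind, in the IAO basis and the charges are IAO charges, at B3LYP-D3(BJ)/def2-SVP. With these, C3-C1 has covered 79% of the way to its product bond order at the transition state, while C5-C1 has covered 15% of the way to its product bond order. For the closing bond, C5-C2 has covered 43% of the way to its product bond order. Against the guess that making and breaking would each stand about midway, C3-C1 formation is further along and C5-C1 cleavage is less advanced.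

B: And overall?

A: On average the three forming and breaking bonds stand at 45% of their change in bond order. As to the place of the saddle point, the blind forecast that the transition state would be central holds: this is a central transition state.

B: Now the energies. What is the convention?

A: Here barriers are counted from the minimum at the reactant end of the path; unless something else is named they are given in electronic energy, in the gas phase, at M06-2X/def2-TZVP//B3LYP-D3(BJ)/def2-SVP. The product side comes with a reaction energy of 7.3 kcal/mol in electronic energy between the minima at the two ends of the path at M06-2X/def2-TZVP//B3LYP-D3(BJ)/def2-SVP in the gas phase. The climb comes out as a barrier of 61.5 kcal/mol in electronic energy above the minimum at the reactant end of the path at M06-2X/def2-TZVP//B3LYP-D3(BJ)/def2-SVP in the gas phase.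

B: Against the estimate?

A: The blind forecast of 38.0 kcal/mol for the barrier in electronic energy above the minimum at the reactant end of the path at M06-2X/def2-TZVP//B3LYP-D3(BJ)/def2-SVP in the gas phase lies 23.5 kcal/mol under the calculated value.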